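Question: which bonds change in the step `C/[C:6](=[CH:9]\O)[CH:4](C)[CH:1]=O>>C[C:6]1([CH:1]=O)[CH:9](O)[CH:4]1C`, and where does its barrier stand among the steps of its class?

C4-C9 and C6-C1 have to be made, C4-C1 has to be broken, and C6-C9 drops to a single bond. A class means here the same pattern of bonds that form, break or change their order, between the same elements; its members are steps of two public data sets, computed anew.

The reactant is an open chain of four carbons, C1, C4, C6 and C9, with an oxygen function at each end. C1 is the carbon of an aldehyde group: it bears one hydrogen, a double bond to oxygen and a single bond to C4. C4 is a saturated carbon with one hydrogen and one methyl group, and its other two bonds run to C1 and C6. C6 bears a methyl group and is joined to C4 by a single bond and to C9 by a double bond. C9 bears one hydrogen and a hydroxyl group, and with C6 it makes up an enol, so the molecule is an enol and an aldehyde at once. The step is an isomerisation: one molecule goes in, one comes out, and the atoms are the same on both sides. As drawn, no hydrogen changes its place, and the hydroxyl group stays on C9. C4-C1 is lost and C6-C1 is the new bond, so the aldehyde group passes from C4 to C6, with its oxygen and hydrogen still on C1. The product is a cyclopropane, a three-membered ring of C4, C6 and C9, closed by the new bond C4-C9. In it, C6 bears the aldehyde group and its methyl group, C9 its hydroxyl group and a hydrogen, and C4 its methyl group and a hydrogen.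

Both barriers are electronic energies in the gas phase, counted from the minimum at the reactant end of the path, on geometries from B3LYP-D3(BJ)/def2-SVP. This step's barrier is 74.7 kcal/mol at B3LYP/def2-SVP and 75.0 kcal/mol at B3LYP-D3(BJ)/def2-SVP: it moves by +0.3 kcal/mol. For that change the class's median is -0.5 kcal/mol over 256 steps computed alike; eight of ten lie between -1.8 kcal/mol and +0.2 kcal/mol; this step lies over the upper end of that span. The class's median move, -0.5 kcal/mol, is small: what counts on a next step of this class computed alike is the allowance: the barrier at B3LYP/def2-SVP with the median added came within 1.3 kcal/mol of the barrier at B3LYP-D3(BJ)/def2-SVP in eight of ten or more of these steps. For this step too the sum came within the allowance: 74.2 kcal/mol, 0.8 kcal/mol from its barrier at B3LYP-D3(BJ)/def2-SVP; the allowance is the longer of the span's two sides, so a step beyond the span's nearer end can still lie within the allowance; taken as it is, the barrier at B3LYP/def2-SVP misses that at B3LYP-D3(BJ)/def2-SVP by 0.3 kcal/mol; this step is one of the 256 steps counted.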